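`C=C/[CH:9]=[N+:7](/C)[O-:5].CO/[CH:4]=[CH:1]/C>>C=C[C@H:9]1[N:7](C)[O:5][C@@H:4](OC)[C@@H:1]1C`

`C=C/[CH:9]=[N+:7](/C)[O-:5].C/[CH:1]=[CH:4]/C>>C=C[C@@H:9]1[N:7](C)[O:5][C@H:4](C)[C@H:1]1C`

The pair shown is made of two reactions of a single class: each time, from left to right as drawn, a 1,3-dipolar cycloaddition of a nitrone to an alkene.

Same in both: the left-hand side has the nitrone, with C9 double-bonded to N7, a vinyl group on C9, a formal positive charge on N7 and a formal negative charge on O5, plus an alkene with C1 double-bonded to C4 and a methyl group on C1. The right-hand side is one molecule, a five-membered ring running C9, N7, O5, C4, C1. Two bonds are new on that side, the same pair for both reactions: C9-C1 forms and O5-C4 forms, and these close the ring. C9-N7 drops to a single bond, and C1-C4 drops to a single bond. The formal charges on N7 and O5 are gone. Now the one change of group, on C4. The methoxy member carries a methoxy group there, joined through its oxygen, and the methyl member carries a methyl group. On the left-hand side that group stands on an alkene carbon, directly on an atom whose bonds change. On the right-hand side it stands on the same atom C4, now a ring carbon bonded to O5 and C1.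

The structures of reactants and products were optimised once, at B3LYP-D3(BJ)/def2-SVP, and their harmonic frequencies come from that level too; neither the level nor the medium changes: each number is a reaction energy at B3LYP-D3(BJ)/def2-SVP in the gas phase; lower means more negative or less positive, and a lower member is named only where the two differ by more than 1.0 kcal/mol; one definition serves both members: right-hand side less left-hand side, taken between the separate, relaxed molecules of the two sides; in the free energies the temperature is 298.15 K and each molecule is an ideal gas at 1 atm; two molecules end as one in both reactions: translation and rotation are given up for vibration, a loss of entropy that the free energy counts and the electronic energy does not.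

The methoxy member has a reaction energy of -28.4 kcal/mol in electronic energy, the methyl member one of -24.3 kcal/mol, so that the methoxy member lies 4.1 kcal/mol lower.

In free energy the methoxy member shows a reaction energy of -11.7 kcal/mol, the methyl member one of -8.1 kcal/mol, so that the methoxy member lies 3.6 kcal/mol lower.

The difference, the methyl member's reaction energy less the methoxy member's, is what a formal exchange would cost or give: the methyl member's reaction forwards together with the methoxy member's backwards.

The step from electronic energy to free energy changes the reaction energy of the methoxy member by +16.7 kcal/mol and that of the methyl member by +16.2 kcal/mol; the difference was +4.1 kcal/mol and becomes +3.6 kcal/mol: a change of 0.5 kcal/mol.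

For 542 counted pairs from 654 reactions of the class, the median sizes are 17.4 kcal/mol for the shift of a reaction energy and 0.5 kcal/mol for the change of a difference; in eight pairs out of ten the change stays at 1.0 kcal/mol or less; for the 389 pairs that can be ranked in electronic energy, the ranking in free energy is the same in 361, reversed in none and too close to call in 28; this pair was itself counted for the class.

For one more pair from the class, the difference in electronic energy serves as the estimate in free energy, to within 1.0 kcal/mol eight times out of ten; the lower member stays the lower in 361 of 389 pairs that can be ranked; single reaction energies are shifted at least twice as much, 17.4 kcal/mol against 0.5 kcal/mol in the median; the accuracy of the harmonic treatment is not what these counts test.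

This pair: a change of 0.5 kcal/mol in the difference, within the 1.0 kcal/mol that covers eight pairs in ten; in electronic energy as in free energy, the lower reaction energy belongs to the methoxy member.

How often such an estimate holds was counted on some computed cases of the class; for further cases it may hold less often.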